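`CSC[C@H](NC(C)=O)[C:1](CCl)=[O:5].[RuH2:4]<-1<-2(<-[P](C)(C)CC[NH:3]2CC[P]1(C)C)<-[C-]#[O+]`

The organic partner is a chloromethyl ketone, in which C1 carries O5, a chloromethyl group and a stereogenic carbon bearing an acetamido group and a methylthiomethyl group. In the drawing it stands as a separate molecule, bound to the ruthenium complex by no atom: `CSC[C@H](NC(C)=O)[C:1](CCl)=[O:5].[RuH2:4]<-1<-2(<-[P](C)(C)CC[NH:3]2CC[P]1(C)C)<-[C-]#[O+]>>CSC[C@H](NC(C)=O)[C@H:1](CCl)[O-:5].[RuH+:4]<-1<-2(<-[NH:3](CC[P]2(C)C)CC[P]1(C)C)<-[C-]#[O+]`

What happens here is the shift of a hydride from a pincer complex of ruthenium to a carbonyl group, as far as the ion pair. Arrows in the drawing mark ligands that give both electrons of the bond. Both geometries and energies were obtained with OrbMol v2 (a neural network potential).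

We begin with the metal. The ligands on Ru4 at the start include carbon monoxide and an amine pincer with two dimethylphosphino arms. Ethane bridges tie N3 to both phosphorus atoms of the pincer, each of which sits on Ru4, and N3 itself sits on Ru4 and carries H3. H4 and another hydride complete the set of groups on the metal. The moving atom is H4, and its target is C1 of the ketone. In the drawing C1-H4 forms, and Ru4-H4 breaks. The far end of the organic partner, with its thioether and its amide, stays as drawn throughout. On the end side of the drawing, C1 has a defined configuration and O5 is an oxide, while Ru4 is a cation that keeps its pincer and its carbonyl ligand.

The drawing leaves several matters open. How do the partners lie at the start? Does H3 leave N3 along the way, and what becomes of O5? Does H4 part entirely from Ru4?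

The reactant form takes up the first of these. At the start the two drawn molecules form one complex.

At the saddle point, H4 lies between the metal and the carbon. C1-H4 is 1.68 Å in the transition state, and at the transition state Ru4-H4 comes to 1.75 Å. The angle Ru4-H4-C1 is 148° at the saddle point. The amine hydrogen takes part on the other flank of the complex. O5···H3 stands at 1.90 Å at the saddle, and at the saddle point N3-H3 reads 1.03 Å. The angle N3-H3-O5 is 156° at the saddle. O5-C1 comes to 1.24 Å in the transition structure. Ru4-N3 is 2.19 Å at the saddle point.

The product form settles the remaining questions. At the end H3 is still on N3 and holds O5, and the two ions lie together as a pair. It is not drawn, but at the end H4 is still held by Ru4 as well. No bond lengths are given for the start and the end, as too few were checked.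

The energies come next. OrbMol v2 imitates ωB97M-V/def2-TZVPD; a small network trained at that level on like steps corrected the electronic energies. Zero-point energy is left out of the electronic energies, while a hydrogen moves in this step. The measure is gas-phase electronic energy, from the starting minimum. The passage of H4 from Ru4 to C1 crosses a barrier of 3.5 kcal/mol. The start is one located arrangement of the partners, in one conformer, which need not be the lowest. The step ends 2.3 kcal/mol below its start. The ion pair faces 5.8 kcal/mol for the reverse step.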